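Take the step `Cc1cc[nH:8][c:6](=[O:3])c1.[OH2:2]>>Cc1cc[n:8][c:6]([OH:3])c1.[OH2:2]` and start with its bonds. Look at H8: H8-N8 breaks and H8-O2 forms. Look at H2: O2-H2 breaks and O3-H2 forms. That makes two bonds formed and two broken, and in the same step C6-O3 drops to a single bond. The step drawn here, read from left to right, is a tautomerisation by a 1,3-proton shift over one relay molecule. The ring of the reactant has six atoms, one of them nitrogen, and a methyl group stands on it. The water molecule hands one hydrogen to O3 and takes another from N8.

So you have one saddle point. How high is it? And when you say the barrier, which number do you mean? Let us fix the footing: what follows is electronic energy at ωB97M-V/def2-TZVP on geometries from B3LYP-D3(BJ)/ma-def2-SVP (with p functions on hydrogen) in a conductor-like polarizable continuum model of water wherever nothing else is named, with each barrier counted from the separated molecules; the geometries were optimised in that medium too. The calculation gives a barrier of 10.9 kcal/mol in electronic energy above the separated molecules at ωB97M-V/def2-TZVP//B3LYP-D3(BJ)/ma-def2-SVP (with p functions on hydrogen) in a conductor-like polarizable continuum model of water.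

Now walk through the kinds of energy, starting from this bare electronic energy. Bring in the zero-point energy, and what do you get? The calculation arrives at a barrier of 9.3 kcal/mol in electronic energy with zero-point energy above the separated molecules at ωB97M-V/def2-TZVP//B3LYP-D3(BJ)/ma-def2-SVP (with p functions on hydrogen) in a conductor-like polarizable continuum model of water.

The enthalpy of activation is the enthalpy of the saddle point minus that of the separated molecules, the heat taken up at constant pressure on the way to the saddle point. For this step the computed figure is a barrier of 8.0 kcal/mol in enthalpy above the separated molecules at ωB97M-V/def2-TZVP//B3LYP-D3(BJ)/ma-def2-SVP (with p functions on hydrogen) in a conductor-like polarizable continuum model of water.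

Move on one kind, and here the calculation has a barrier of 18.9 kcal/mol in free energy (harmonic, 1 atm) above the separated molecules at ωB97M-V/def2-TZVP//B3LYP-D3(BJ)/ma-def2-SVP (with p functions on hydrogen) in a conductor-like polarizable continuum model of water. What does the treatment of the low modes do? With low modes after Grimme, you read a barrier of 19.2 kcal/mol in free energy (low modes after Grimme, 1 atm) above the separated molecules at ωB97M-V/def2-TZVP//B3LYP-D3(BJ)/ma-def2-SVP (with p functions on hydrogen) in a conductor-like polarizable continuum model of water.

Last comes the standard state. Take the other standard state, and the harmonic form gives you a barrier of 17.0 kcal/mol in free energy (harmonic, 1 M) above the separated molecules at ωB97M-V/def2-TZVP//B3LYP-D3(BJ)/ma-def2-SVP (with p functions on hydrogen) in a conductor-like polarizable continuum model of water. With low modes after Grimme on that same standard state, the computed value is a barrier of 17.3 kcal/mol in free energy (low modes after Grimme, 1 M) above the separated molecules at ωB97M-V/def2-TZVP//B3LYP-D3(BJ)/ma-def2-SVP (with p functions on hydrogen) in a conductor-like polarizable continuum model of water.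

Now go back to electronic energy and change the level of theory. What does each level give? In the calculation, on the geometries optimised at B3LYP-D3(BJ)/ma-def2-SVP (with p functions on hydrogen), the saddle point's and those of the minima on both sides, the barrier in electronic energy above the separated molecules in a conductor-like polarizable continuum model of water comes to 9.4 kcal/mol at B3LYP-D3(BJ)/ma-def2-SVP (with p functions on hydrogen), 9.8 kcal/mol at M06-2X/def2-TZVP, 12.5 kcal/mol at ωB97X-D/def2-TZVP and 10.9 kcal/mol at ωB97M-V/def2-TZVP.

Where does the step lead? The path ends with a reaction energy in electronic energy between the minima at the two ends of the path at ωB97M-V/def2-TZVP//B3LYP-D3(BJ)/ma-def2-SVP (with p functions on hydrogen) in a conductor-like polarizable continuum model of water that comes to 4.3 kcal/mol. The calculation also reports a reaction energy in electronic energy between the minima at the two ends of the path at B3LYP-D3(BJ)/ma-def2-SVP (with p functions on hydrogen) in a conductor-like polarizable continuum model of water that comes to 6.0 kcal/mol.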